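The structures as drawn are these: `CC(=O)[C:9]#[N+:5][O-:2].CO[C@H](C)[CH:7]=[O:3]>>CO[C@H](C)[C@H:7]1[O:2][N:5]=[C:9](C(C)=O)[O:3]1`.

In the first molecule, C9 carries an acetyl group and is joined by a triple bond to N5. N5 bears a formal positive charge and holds O2, which bears a formal negative charge. In the second molecule, C7 is an aldehyde carbon, doubly bonded to O3 and carrying one hydrogen. Next to C7 stands a stereocentre with a methoxy group and a methyl group.

Partner A is `CC(=O)[C:9]#[N+:5][O-:2]`, which bears O2, N5 and C9, and partner B is `CO[C@H](C)[CH:7]=[O:3]`, which bears O3 and C7.

The step drawn here, read from left to right, is a 1,3-dipolar cycloaddition of a nitrile oxide to a carbonyl group.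

Which bonds have to change? In the product, O3 is bonded to C9 and O2 to C7, so C9-O3 and O2-C7 are new and a ring of five atoms closes. O3-C7 drops to a single bond. C9-N5 is drawn triple on the left and double on the right. The acetyl group stays on C9, and the stereocentre stays next to C7.

How long are the two new contacts at the saddle point? The optimised structure has 1.94 Å for C9-O3 and 2.17 Å for O2-C7 at the transition state. The closed ring shows a C9-O3 distance of 1.36 Å at the product end of the path and an O2-C7 distance of 1.44 Å.

How much bonding do these contacts carry by then? By bond order is meant the Wiberg bond order in the IAO basis, by charge the IAO charge, at B3LYP-D3(BJ)/def2-SVP. The saddle point gives the new bonds a bond order of 0.33 for C9-O3 at the transition state and a bond order of 0.29 for O2-C7. In terms of progress, C9-O3 has made 31% of its change in bond order, and O2-C7 has made 31% of its change in bond order.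

Which of the two has come further? C9-O3 and O2-C7 are about equally far along at the transition state.

And the bonds present from the start? The same structure carries a bond order of 2.07 for C9-N5 at the transition state, a bond order of 1.56 for O3-C7 and a bond order of 1.37 for N5-O2.

Where on the path does this structure lie? The saddle point is early. Does anything stand between the two ends? The path runs in one stage.

Which partner gives electrons? The orbital energies speak to this: the gap from the HOMO of partner A to the LUMO of partner B at B3LYP-D3(BJ)/def2-SVP, 6.6 eV, is larger than the gap from the HOMO of partner B to the LUMO of partner A at B3LYP-D3(BJ)/def2-SVP, 4.6 eV.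

What does it cost to bend each partner into shape? The level is ωB97M-V/def2-TZVP//B3LYP-D3(BJ)/def2-SVP in the gas phase and the energies are given in free energy (harmonic, 1 atm), unless something else is named; a barrier is counted from the complex of the two partners. In the calculation, the electronic distortion energy of partner B at B3LYP-D3(BJ)/def2-SVP in the gas phase, 6.5 kcal/mol, is smaller than that of partner A, 24.4 kcal/mol. Set against this stands an electronic interaction energy of -22.4 kcal/mol between the two distorted partners at the transition state at B3LYP-D3(BJ)/def2-SVP in the gas phase.

How high is the barrier, then? The calculation arrives at a barrier in free energy (harmonic, 1 atm) above the complex of the two partners at ωB97M-V/def2-TZVP//B3LYP-D3(BJ)/def2-SVP in the gas phase that comes to 21.6 kcal/mol.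

Where does the step end? The ring closes with a reaction energy in free energy (harmonic, 1 atm) between the minima at the two ends of the path at ωB97M-V/def2-TZVP//B3LYP-D3(BJ)/def2-SVP in the gas phase that comes to -25.0 kcal/mol.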